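In `C=[C:5](/[CH:9]=[CH:1]\O)[CH:7](N)[NH2:3]>>[H]/[N:3]=[CH:7]\N.C=[C:5]=[CH:9][CH2:1]O`, which bonds change, and between which atoms?

At the saddle point the reacting atoms form a ring of six atoms: N3, C7, C5, C9, C1 and H3. The bonds that change in this step: a carbon-hydrogen bond forms, a carbon-carbon bond breaks, a hydrogen-nitrogen bond breaks, a carbon-carbon single bond becomes a double bond, a carbon-nitrogen single bond becomes a double bond and a carbon-carbon double bond becomes a single bond; the members of its class, steps that start from one molecule, drawn from two public data sets and recomputed here, share this pattern. In the steps of one class the same bonds change and the same ones share an atom; the members have at most 10 non-hydrogen atoms.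

Now put labels on those changes. The reactant is one open-chain molecule. C7 carries a hydrogen and two amino groups, one of them with the nitrogen N3, and it is joined to C5 by a single bond. C5 carries a terminal methylene group through a double bond and is joined to C9 by a single bond. C9 is double-bonded to C1, and C1 bears a hydroxyl group. H3 is one of the two hydrogens on N3. The N3-H3 bond breaks and the C1-H3 bond forms. The C7-C5 bond breaks, which parts the molecule into two fragments. C7-N3 rises to a double bond, C5-C9 rises to a double bond, and C1-C9 drops to a single bond. The products are formamidine, `[H]/[N:3]=[CH:7]\N`, in which N3 bears one hydrogen, and the allene `C=[C:5]=[CH:9][CH2:1]O`, in which C5 stands between two double bonds and C1 bears two hydrogens and the hydroxyl group.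

One level throughout, B3LYP-D3(BJ)/def2-SVP, gas phase, geometries and harmonic frequencies included; in this class one molecule passes through the saddle point; each barrier is taken from the minimum at the reactant end of the path. Vibrations keep half a quantum each even at absolute zero: the zero-point energy; its change on the way to the saddle point goes into the barrier. -5.5 kcal/mol: that is the correction of this step, whose barrier is 54.1 kcal/mol in electronic energy and 48.6 kcal/mol with zero-point energy. 44 steps counted for the class: a median correction of -4.6 kcal/mol, four in five between -5.4 kcal/mol and -3.5 kcal/mol; this step's correction lies under that range. On a further step of the class take 4.6 kcal/mol off the electronic barrier and keep a margin of 1.1 kcal/mol: that held in at least four of five counted steps. Checked on this step itself: 49.5 kcal/mol from the rule, 48.6 kcal/mol from the calculation, a distance of 0.9 kcal/mol, inside the margin; the margin is the greater distance from the median to an end of the range, so a step past the end nearer the median may still fall inside it. With the geometries unchanged, a better level, ωB97M-V/def2-TZVP, gives this step an electronic barrier of 62.9 kcal/mol.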